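The single change between the two structures is the group on the ring carbon that stands between the two ring nitrogens: `CC(C)(C)c1nccc(=O)[nH]1` carries tert-butyl there, `COC(=O)c1nccc(=O)[nH]1` carries methoxycarbonyl. Everything else in the two molecules is the same, and the partner in both is one water molecule, `O`. Written with labels for the tert-butyl member, the step is `CC(C)(C)c1ncc[c:6](=[O:4])[nH:2]1.[OH2:8]>>CC(C)(C)c1ncc[c:6]([OH:4])[n:2]1.[OH2:8]`. H2 leaves N2 for O8 of the water, and H8 leaves O8 for O4, so H2-N2 and O8-H8 break, H2-O8 and O4-H8 form, and C6-O4 drops to a single bond. The varied group stands on no atom that gains or loses a bond: its ring carbon is bonded to N2, which loses H2, and N2 is bonded to C6, which carries O4. How high is the barrier in each member, and which of the four bonds differ between the two transition states? Unless something else is named, barriers are counted from the separated molecules and given in electronic energy, in a conductor-like polarizable continuum model of water, at ωB97M-V/def2-TZVP//B3LYP-D3(BJ)/ma-def2-SVP (with p functions on hydrogen); the geometries were optimised in that medium too. In the calculation, going from the methoxycarbonyl member to the tert-butyl member raises the barrier in electronic energy above the separated molecules at ωB97M-V/def2-TZVP//B3LYP-D3(BJ)/ma-def2-SVP (with p functions on hydrogen) in a conductor-like polarizable continuum model of water by 1.3 kcal/mol, from 10.0 kcal/mol to 11.3 kcal/mol.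

Now each saddle point, bond by bond. By bond order is meant the Wiberg bond order in the IAO basis, at B3LYP-D3(BJ)/ma-def2-SVP (with p functions on hydrogen). The ring carbon of the varied group is bonded to N2. How long is H2-N2 at the transition state? H2-N2 at the transition state of the tert-butyl member, 1.37 Å, is shorter than that bond at the transition state of the methoxycarbonyl member, 1.43 Å. H2 travels to the water oxygen, and the matching question concerns H2-O8. H2-O8 at the transition state of the tert-butyl member, 1.16 Å, is longer than that bond at the transition state of the methoxycarbonyl member, 1.12 Å. Bond order gives a further view of H2: the two members are about the same in the share of its change in bond order that H2-O8 has made and the share of its change in bond order that H2-N2 has made, all at the transition state. Then H8, which starts on O8 and ends on O4. How long is O8-H8, and what share of its change in bond order has it made? O8-H8 at the transition state of the tert-butyl member, 1.16 Å, is longer than that bond at the transition state of the methoxycarbonyl member, 1.09 Å, and the share of its change in bond order that O8-H8 has made at the transition state of the tert-butyl member, 43%, is larger than that at the transition state of the methoxycarbonyl member, 34%. The bond that H8 makes to O4 comes next. O4-H8 at the transition state of the methoxycarbonyl member, 1.40 Å, is longer than that bond at the transition state of the tert-butyl member, 1.29 Å, and the share of its change in bond order that O4-H8 has made at the transition state of the methoxycarbonyl member, 33%, is smaller than that at the transition state of the tert-butyl member, 44%.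

How do the bonds of each member stand against one another? At the transition state of the tert-butyl member, H2-N2 is further along than O4-H8, and at the transition state of the tert-butyl member, H2-O8 is further along than O4-H8. Turning to the methoxycarbonyl member, at the transition state of the methoxycarbonyl member, O4-H8 is less advanced than H2-N2, and at the transition state of the methoxycarbonyl member, O8-H8 and O4-H8 are about equally far along. On the position along the path, the transition state is central in both members. At the end of the step stand the products with a hydroxyl group on C6, `CC(C)(C)c1ncc[c:6]([OH:4])[n:2]1` and `COC(=O)c1ncc[c:6]([OH:4])[n:2]1`. As computed, the reaction energy in electronic energy between the separate, relaxed molecules of the two sides at ωB97M-V/def2-TZVP//B3LYP-D3(BJ)/ma-def2-SVP (with p functions on hydrogen) in a conductor-like polarizable continuum model of water for the methoxycarbonyl member, 4.0 kcal/mol, is lower than that for the tert-butyl member, 5.4 kcal/mol. Does the O4-H8 distance at the transition state go along with the barrier in this pair? In this pair the lower barrier in electronic energy above the separated molecules at ωB97M-V/def2-TZVP//B3LYP-D3(BJ)/ma-def2-SVP (with p functions on hydrogen) in a conductor-like polarizable continuum model of water goes with the longer O4-H8 distance at the transition state.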